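`C[C:7]#[N+:9][CH-:3][C:10](Cl)=[C:6](C)[CH3:4]`

A: The bonds to settle are H4-C7, which forms, and H4-C4, which breaks, in this reaction: `C[C:7]#[N+:9][CH-:3][C:10](Cl)=[C:6](C)[CH3:4]>>C/[CH:7]=[N:9]/[CH:3]=[C:10](/Cl)[C:6](C)=[CH2:4]`.

B: So H4 leaves C4 and ends on C7. What lies between those two carbons?

A: C4 is one of the two methyl carbons on C6. C6 is double-bonded to C10, which carries the chlorine. Then come C3 and N9, and N9 is triple-bonded to C7, which bears a methyl group of its own. The step drawn here, read from left to right, is a [1,6] shift of hydrogen from a methyl group, cis to the dipole on the far carbon of the vinyl group, to the nitrile carbon of a C-vinyl nitrile ylide, giving a 2-azatriene.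

B: What else has to change in the drawing?

A: C4-C6 rises to a double bond, C10-C3 rises to a double bond, C7-N9 drops to a double bond and C6-C10 drops to a single bond. The reactant is drawn with a plus on N9 and a minus on C3, and the product is drawn neutral.

B: Where was the geometry found?

A: The saddle point and the minima on both sides were optimised at B3LYP-D3(BJ)/def2-SVP, and every other level here is a single point on those geometries.

B: Then the questions are open. What does each other level do to the barrier, how high is the barrier at each level, and what becomes of the reaction energy?

A: One convention covers the energies: unless something else is named, barriers are counted from the reactant at its lowest located minimum and given in electronic energy, in the gas phase, at B3LYP-D3(BJ)/def2-SVP.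

B: Begin with the shifts, and take PBE0-D3(BJ)/def2-SVP to start.

A: In the calculation, going from B3LYP-D3(BJ)/def2-SVP to PBE0-D3(BJ)/def2-SVP//B3LYP-D3(BJ)/def2-SVP, in electronic energy in the gas phase, lowers the barrier, counted from the reactant at its lowest located minimum, by 1.4 kcal/mol.

B: And ωB97X-D/def2-SVP, on the same basis set?

A: Here, going from B3LYP-D3(BJ)/def2-SVP to ωB97X-D/def2-SVP//B3LYP-D3(BJ)/def2-SVP, in electronic energy in the gas phase, moves the barrier, counted from the reactant at its lowest located minimum, by 0.2 kcal/mol: the two values count as about the same.

B: Now change the basis set, with ωB97X-D/6-311+G(d,p).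

A: With that basis set, going from B3LYP-D3(BJ)/def2-SVP to ωB97X-D/6-311+G(d,p)//B3LYP-D3(BJ)/def2-SVP, in electronic energy in the gas phase, moves the barrier, counted from the reactant at its lowest located minimum, by 0.3 kcal/mol: the two values count as about the same.

B: What about ωB97M-V/def2-TZVP?

A: With that single point, going from B3LYP-D3(BJ)/def2-SVP to ωB97M-V/def2-TZVP//B3LYP-D3(BJ)/def2-SVP, in electronic energy in the gas phase, raises the barrier, counted from the reactant at its lowest located minimum, by 1.9 kcal/mol.

B: And M06-2X/6-31G(d)?

A: For this remaining case, going from B3LYP-D3(BJ)/def2-SVP to M06-2X/6-31G(d)//B3LYP-D3(BJ)/def2-SVP, in electronic energy in the gas phase, raises the barrier, counted from the reactant at its lowest located minimum, by 1.1 kcal/mol.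

B: Now the barriers themselves, in that same order, with the geometry's own level in front.

A: The transfer of H4 starts from a 12.0 kcal/mol barrier above the reactant at its lowest located minimum, in electronic energy at B3LYP-D3(BJ)/def2-SVP in the gas phase. The series goes on with a 10.6 kcal/mol barrier above the reactant at its lowest located minimum, in electronic energy at PBE0-D3(BJ)/def2-SVP//B3LYP-D3(BJ)/def2-SVP in the gas phase. Its third entry is a 12.2 kcal/mol barrier above the reactant at its lowest located minimum, in electronic energy at ωB97X-D/def2-SVP//B3LYP-D3(BJ)/def2-SVP in the gas phase. The fourth is a 12.3 kcal/mol barrier above the reactant at its lowest located minimum, in electronic energy at ωB97X-D/6-311+G(d,p)//B3LYP-D3(BJ)/def2-SVP in the gas phase.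

B: And the two that remain?

A: One is a 13.9 kcal/mol barrier above the reactant at its lowest located minimum, in electronic energy at ωB97M-V/def2-TZVP//B3LYP-D3(BJ)/def2-SVP in the gas phase. The other is a 13.1 kcal/mol barrier above the reactant at its lowest located minimum, in electronic energy at M06-2X/6-31G(d)//B3LYP-D3(BJ)/def2-SVP in the gas phase.

B: Turn to the two ends of the path, the ylide and the azatriene, in the same order of levels.

A: The calculation finds a reaction energy that comes to -21.6 kcal/mol between the reactant and the product, each at its lowest located minimum, in electronic energy at B3LYP-D3(BJ)/def2-SVP in the gas phase. Beside it stands a reaction energy that comes to -21.2 kcal/mol between the reactant and the product, each at its lowest located minimum, in electronic energy at PBE0-D3(BJ)/def2-SVP//B3LYP-D3(BJ)/def2-SVP in the gas phase. The third entry is a reaction energy that comes to -23.2 kcal/mol between the reactant and the product, each at its lowest located minimum, in electronic energy at ωB97X-D/def2-SVP//B3LYP-D3(BJ)/def2-SVP in the gas phase. The fourth is a reaction energy that comes to -24.8 kcal/mol between the reactant and the product, each at its lowest located minimum, in electronic energy at ωB97X-D/6-311+G(d,p)//B3LYP-D3(BJ)/def2-SVP in the gas phase. The fifth is a reaction energy that comes to -26.2 kcal/mol between the reactant and the product, each at its lowest located minimum, in electronic energy at ωB97M-V/def2-TZVP//B3LYP-D3(BJ)/def2-SVP in the gas phase. The series closes with a reaction energy that comes to -25.4 kcal/mol between the reactant and the product, each at its lowest located minimum, in electronic energy at M06-2X/6-31G(d)//B3LYP-D3(BJ)/def2-SVP in the gas phase.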